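The bonds to be made and broken appear in the reaction `C=[C:7](C)/[C:6]([OH:1])=[C:3](\C)N>>[H]/[O+:1]=[C-:6]/[C:3](C)(N)[C:7](=C)C`: C3-C7 forms and C6-C7 breaks. In this step, as in every member of its class, a carbon-carbon bond forms, a carbon-carbon bond breaks, a carbon-oxygen single bond becomes a double bond and a carbon-carbon double bond becomes a single bond; the members are steps that start from one molecule, all from a public data set and recomputed here. For the class it counts which bonds change and which of them share an atom, nothing else in the molecule; no member has more than 10 non-hydrogen atoms.

The reactant is an open-chain diene of eight non-hydrogen atoms, and none of them carries a formal charge. One of its double bonds joins C6 to C3; the other joins C7 to a terminal methylene group. C7 also bears a methyl group and is attached to C6 by the single bond that the step breaks, which makes this three-carbon isopropenyl unit a substituent on C6. C6 bears a hydroxyl group through O1 and has no hydrogen of its own. C3 bears a methyl group and a primary amino group, so the C6-C3 double bond carries oxygen at one end and nitrogen at the other. In the step, C6-C3 drops to a single bond and C6-O1 rises to a double bond. At the saddle point, C3, C6 and C7 form a three-membered ring, and O1 lies outside it. In the product, C3 is a saturated carbon with four substituents: the methyl group, the amino group, the isopropenyl unit through C7, and C6. C6 now has just two neighbours, C3 and O1, and bears a formal negative charge, while O1 bears a hydrogen and a formal positive charge.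

In this class one molecule passes through the saddle point; its barriers here are measured from the minimum at the reactant end of the path, at B3LYP-D3(BJ)/def2-SVP, on that level's own geometries and harmonic frequencies, the gas ideal at 1 atm, 298.15 K. To reach a free energy of activation the electronic barrier is corrected for zero-point energy, for thermal enthalpy and, through minus the temperature times its change, for entropy. For this step the calculation gives 66.3 kcal/mol in electronic energy and 65.6 kcal/mol in free energy: its correction is -0.7 kcal/mol. Counted over 65 of the class's steps, the correction has a median of -1.3 kcal/mol; the middle four fifths reach from -2.2 kcal/mol to -0.6 kcal/mol; the step told here lies inside that range. For a further step of the class: its electronic barrier less 1.3 kcal/mol, margin 0.9 kcal/mol: enough in at least four of five counted steps. Checked on this step itself: 65.0 kcal/mol from the rule, 65.6 kcal/mol from the calculation, a distance of 0.6 kcal/mol, inside the margin.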